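The ring of `N#Cc1cccc([C@@H:5]2[CH:4]=[CH:1][CH2:8][S@@:6](=O)[O:9]2)c1` has six members: C5, C4, C1, C8, S6 and O9. C5 carries one hydrogen and the aryl ring, on which the cyano group stands meta to the point of attachment. C4 and C1 share the double bond of the ring. C8 is a methylene group bonded to S6, S6 carries a further oxygen, and O9 links S6 to C5.

The step as drawn runs `N#Cc1cccc([C@@H:5]2[CH:4]=[CH:1][CH2:8][S@@:6](=O)[O:9]2)c1>>N#Cc1cccc(/[CH:5]=[CH:4]\[CH:1]=[CH2:8])c1.O=[S:6]=[O:9]`. The step drawn here, read from left to right, is a retro-hetero-Diels-Alder loss of sulfur dioxide from a sultine to a diene. In the drawing, C8-S6 and C5-O9 break. C8-C1 rises to a double bond, and so does C4-C5. C1-C4 drops to a single bond, and O9-S6 rises to a double bond.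

From the structures one would expect the aryl ring on C5 to spread the electron deficiency developing there as C5-O9 stretches. The forecaster reasoned that the meta cyano group would blunt this help a little without removing it. It argued that the two bonds to be broken would be long and polarised. The step was thought by the forecaster to trade two sigma bonds for one pi bond and the strong bonding within free sulfur dioxide. The new conjugated diene should gain delocalisation, while the cis arrangement at the aryl-bearing double bond should cost a small penalty. The forecaster concluded that the fragmentation would lie uphill in electronic energy.

What follows is electronic energy at ωB97M-V/def2-TZVP on geometries from B3LYP-D3(BJ)/def2-SVP in the gas phase wherever nothing else is named, with each barrier counted from the reactant at its lowest located minimum. This step's numbers are for its endo transition state. The calculation places the saddle point at a barrier in electronic energy above the reactant at its lowest located minimum at ωB97M-V/def2-TZVP//B3LYP-D3(BJ)/def2-SVP in the gas phase that comes to 26.6 kcal/mol. On the height of the climb, the blind forecast of 24.0 kcal/mol for the barrier in electronic energy above the reactant at its lowest located minimum at ωB97M-V/def2-TZVP//B3LYP-D3(BJ)/def2-SVP in the gas phase lies 2.6 kcal/mol under the calculated value.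

The bare electronic value is only the start of the series. The first correction yields a barrier in electronic energy with zero-point energy above the reactant at its lowest located minimum at ωB97M-V/def2-TZVP//B3LYP-D3(BJ)/def2-SVP in the gas phase that comes to 25.0 kcal/mol. The next entry is a barrier in enthalpy above the reactant at its lowest located minimum at ωB97M-V/def2-TZVP//B3LYP-D3(BJ)/def2-SVP in the gas phase that comes to 25.1 kcal/mol. Passing on to the free energy, the step has a barrier in free energy (harmonic, 1 atm) above the reactant at its lowest located minimum at ωB97M-V/def2-TZVP//B3LYP-D3(BJ)/def2-SVP in the gas phase that comes to 25.5 kcal/mol. A different handling of the soft vibrations gives a barrier in free energy (low modes after Grimme, 1 atm) above the reactant at its lowest located minimum at ωB97M-V/def2-TZVP//B3LYP-D3(BJ)/def2-SVP in the gas phase that comes to 25.1 kcal/mol. The standard state says at which pressure or concentration every species is counted, and for a dissolved species that reference is a fixed molar concentration. With that reference the step has a barrier in free energy (harmonic, 1 M) above the reactant at its lowest located minimum at ωB97M-V/def2-TZVP//B3LYP-D3(BJ)/def2-SVP in the gas phase that comes to 25.5 kcal/mol. The softer handling of the vibrations then gives a barrier in free energy (low modes after Grimme, 1 M) above the reactant at its lowest located minimum at ωB97M-V/def2-TZVP//B3LYP-D3(BJ)/def2-SVP in the gas phase that comes to 25.1 kcal/mol.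

The geometries can stay while the method changes. Set side by side, the barrier in electronic energy above the reactant at its lowest located minimum in the gas phase, always with the saddle point and the minima on both sides as optimised at B3LYP-D3(BJ)/def2-SVP, comes to 20.8 kcal/mol at B3LYP-D3(BJ)/def2-SVP, 28.4 kcal/mol at M06-2X/6-311+G(d,p), 26.5 kcal/mol at M06-2X/def2-TZVP and 26.6 kcal/mol at ωB97M-V/def2-TZVP. Measured from the geometry's own level, going from B3LYP-D3(BJ)/def2-SVP to M06-2X/6-311+G(d,p)//B3LYP-D3(BJ)/def2-SVP, in electronic energy in the gas phase, raises the barrier, counted from the reactant at its lowest located minimum, by 7.6 kcal/mol. Likewise, going from B3LYP-D3(BJ)/def2-SVP to M06-2X/def2-TZVP//B3LYP-D3(BJ)/def2-SVP, in electronic energy in the gas phase, raises the barrier, counted from the reactant at its lowest located minimum, by 5.7 kcal/mol.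

The path ends with a reaction energy of 6.2 kcal/mol in electronic energy between the minima at the two ends of the path at ωB97M-V/def2-TZVP//B3LYP-D3(BJ)/def2-SVP in the gas phase. The geometry's own level has a reaction energy of 7.9 kcal/mol in electronic energy between the minima at the two ends of the path at B3LYP-D3(BJ)/def2-SVP in the gas phase. The two products apart have a reaction energy of 8.2 kcal/mol in electronic energy between the separate, relaxed molecules of the two sides at ωB97M-V/def2-TZVP//B3LYP-D3(BJ)/def2-SVP in the gas phase. The blind forecast of 7.0 kcal/mol for the reaction energy in electronic energy between the separate, relaxed molecules of the two sides at ωB97M-V/def2-TZVP//B3LYP-D3(BJ)/def2-SVP in the gas phase lies 1.2 kcal/mol under the calculated value and counts as a hit.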